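Which bonds change in the step `CC(=O)[C:5]#[N+:1][O-:8].CN(C)C(=O)[C:4]#[N:6]>>CC(=O)[c:5]1[n:1][o:8][c:4](C(=O)N(C)C)[n:6]1`, and what barrier does it have?

An acetyl group sits directly on C5 of the nitrile oxide: its carbonyl carbon is bonded to C5, and C5 is triple-bonded to N1. N1 carries the formal positive charge and is bonded to O8, which carries the formal negative charge. The other molecule has a dimethylamide group on C4: the amide carbonyl carbon is bonded to C4, and C4 is triple-bonded to N6, the terminal nitrogen of the cyano group. O8 has N1 as its one neighbour, and N6 has C4 as its one neighbour. As drawn, from left to right, this step is a 1,3-dipolar cycloaddition of a nitrile oxide to a nitrile.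

Two bonds form between the molecules. C5-N6 joins the carbon of the nitrile oxide to the nitrogen of the nitrile, and O8-C4 joins the oxygen of the nitrile oxide to the carbon of the nitrile. In the transition state of this step the reacting atoms form a ring of five atoms. As drawn, no bond breaks: C5-N1 and N6-C4 are triple bonds in the reactants and ring bonds in the product, and N1-O8 links the same two atoms on both sides. The bonds of the acetyl and dimethylamide groups stand outside the list of changes, and every atom of both reactants ends up in the one product.

The product `CC(=O)[c:5]1[n:1][o:8][c:4](C(=O)N(C)C)[n:6]1` has a new five-membered ring, running O8, N1, C5, N6, C4. C5 now bears the acetyl group, C4 bears the dimethylamide group, and N1 and O8 carry no formal charge.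

The geometries come from B3LYP-D3(BJ)/def2-SVP; the barriers, electronic energies in the gas phase, count from the separated molecules. 14.0 kcal/mol at M06-2X/def2-TZVP, 10.9 kcal/mol at ωB97M-V/def2-TZVP: this step's barrier moves by -3.1 kcal/mol between the two. Of its class 63 steps are computed alike: for them that move has a median of -2.9 kcal/mol, and eight of ten lie between -3.3 kcal/mol and -2.3 kcal/mol: this step lies inside that span. The barrier at M06-2X/def2-TZVP with the class's median added came within 0.6 kcal/mol of the barrier at ωB97M-V/def2-TZVP in eight of ten or more of these steps: allow for as much on a next step of the class. For this step too the sum came within the allowance: 11.1 kcal/mol, 0.2 kcal/mol from its barrier at ωB97M-V/def2-TZVP; taken as it is, the barrier at M06-2X/def2-TZVP misses that at ωB97M-V/def2-TZVP by 3.1 kcal/mol; this step is one of the 63 steps counted.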